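On the azide side of `N#Cc1ccc([N:1]=[N+:8]=[N-:4])cc1.C[C:9]#[CH:3]>>C[c:9]1[n:4][n:8][n:1](-c2ccc(C#N)cc2)[cH:3]1`, N1 carries a benzene ring with a cyano group in the para position, N8 stands in the middle of the chain and N4 is its bare end. On the alkyne side, C9 carries a methyl group and C3 carries a hydrogen.

As drawn, from left to right, this step is a 1,3-dipolar cycloaddition of an azide to an alkyne.

Which bonds are new? Two bonds form, N1-C3 and N4-C9. The product holds a five-membered ring of three nitrogens and two carbons.

How high should the climb be? The forecaster pictured both new bonds forming in one step. The forecaster reasoned that bending azide and alkyne toward each other would set the barrier. The cyano group should help slightly by lowering the empty orbital of the azide. The forecaster expected a slow thermal reaction, since the alkyne was unactivated.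

How much energy should the step release? The forecaster reasoned that two pi bonds would give way to two sigma bonds. It expected the high energy of the azide and the new ring to make the step exothermic. The methyl and cyano groups should change that only slightly.

What does the calculation say of the climb? What follows is electronic energy at ωB97M-V/def2-TZVP on geometries from B3LYP-D3(BJ)/def2-SVP in the gas phase, with each barrier counted from the separated molecules, wherever nothing else is named. The saddle point carries a barrier of 20.6 kcal/mol at ωB97M-V/def2-TZVP//B3LYP-D3(BJ)/def2-SVP in the gas phase, in electronic energy, above the separated molecules. The blind forecast of 22.0 kcal/mol for the barrier in electronic energy above the separated molecules at ωB97M-V/def2-TZVP//B3LYP-D3(BJ)/def2-SVP in the gas phase lies 1.4 kcal/mol over the calculated value and counts as a hit.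

How does that number move with the kind of energy? Zero-point energy brings a barrier of 21.4 kcal/mol at ωB97M-V/def2-TZVP//B3LYP-D3(BJ)/def2-SVP in the gas phase, in electronic energy with zero-point energy, above the separated molecules. Enthalpy gives a barrier of 21.0 kcal/mol at ωB97M-V/def2-TZVP//B3LYP-D3(BJ)/def2-SVP in the gas phase, in enthalpy, above the separated molecules. The free energy of activation is the difference in free energy between the saddle point and the starting molecules, the quantity that enters the rate of a step. Free energy enters with a barrier of 31.7 kcal/mol at ωB97M-V/def2-TZVP//B3LYP-D3(BJ)/def2-SVP in the gas phase, in free energy (harmonic, 1 atm), above the separated molecules. The treatment of low modes comes next, with a barrier of 32.7 kcal/mol at ωB97M-V/def2-TZVP//B3LYP-D3(BJ)/def2-SVP in the gas phase, in free energy (low modes after Grimme, 1 atm), above the separated molecules. A change of standard state brings a barrier of 29.8 kcal/mol at ωB97M-V/def2-TZVP//B3LYP-D3(BJ)/def2-SVP in the gas phase, in free energy (harmonic, 1 M), above the separated molecules, and its counterpart for the low modes is a barrier of 30.8 kcal/mol at ωB97M-V/def2-TZVP//B3LYP-D3(BJ)/def2-SVP in the gas phase, in free energy (low modes after Grimme, 1 M), above the separated molecules.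

Where does the step lead? The step ends with a -70.1 kcal/mol reaction energy at ωB97M-V/def2-TZVP//B3LYP-D3(BJ)/def2-SVP in the gas phase, in electronic energy, between the separate, relaxed molecules of the two sides. The blind forecast of -56.0 kcal/mol for the reaction energy in electronic energy between the separate, relaxed molecules of the two sides at ωB97M-V/def2-TZVP//B3LYP-D3(BJ)/def2-SVP in the gas phase lies 14.1 kcal/mol over the calculated value. The path closes on a -66.4 kcal/mol reaction energy at ωB97M-V/def2-TZVP//B3LYP-D3(BJ)/def2-SVP in the gas phase, in electronic energy, between the minima at the two ends of the path. The same minima carry a -64.5 kcal/mol reaction energy at B3LYP-D3(BJ)/def2-SVP in the gas phase, in electronic energy, between the minima at the two ends of the path.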